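The reactant `O=[C:1]=[N:5]C[N:7]=[C:8](O)O` is an open chain. At one end stands an isocyanate group, in which C1 is doubly bonded both to an oxygen atom and to N5. A methylene group links N5 to N7. At the other end N7 is doubly bonded to C8, and C8 bears two hydroxyl groups. In the product `O=[C:1]1[N:5]2C[N:7]2[C:8]1(O)O` the same atoms are joined differently. C1 keeps its carbonyl oxygen, C8 keeps both hydroxyl groups, and the methylene carbon is still bonded to both nitrogen atoms. Two bonds form: C8-C1 closes between the two end carbons, and N7-N5 closes between the two nitrogen atoms. In the drawn structures N5-C1 drops to a single bond, and C8-N7 drops to a single bond as well. The product is therefore bicyclic as drawn: the methylene carbon and the two nitrogen atoms make up a three-membered ring, and the two nitrogen atoms with the two carbons make up a four-membered ring that shares the nitrogen-nitrogen edge. At the saddle point the reacting atoms C1, N5, N7 and C8 form a ring of four atoms. The saddle point and the minima on both sides of it were optimised at B3LYP-D3(BJ)/def2-SVP in the gas phase, and the other levels are single points on those geometries. How high is the barrier of this double ring closure, and what does the product cost against the open chain? How does each answer depend on the level named with it? One convention is needed beforehand: unless something else is named, an energy here is an electronic energy at B3LYP-D3(BJ)/def2-SVP in the gas phase, and a barrier is counted from the minimum at the reactant end of the path. For the climb to the saddle point the calculation gives a barrier of 92.2 kcal/mol in electronic energy above the minimum at the reactant end of the path at B3LYP-D3(BJ)/def2-SVP in the gas phase. The bicyclic minimum on the other side corresponds to a 72.2 kcal/mol reaction energy in electronic energy between the minima at the two ends of the path at B3LYP-D3(BJ)/def2-SVP in the gas phase. The next level carries the same name apart from the dispersion term, and the single points yield a barrier of 93.7 kcal/mol in electronic energy above the minimum at the reactant end of the path at B3LYP/def2-SVP//B3LYP-D3(BJ)/def2-SVP in the gas phase. As for the difference, set against B3LYP-D3(BJ)/def2-SVP, B3LYP/def2-SVP//B3LYP-D3(BJ)/def2-SVP raises the barrier, counted from the minimum at the reactant end of the path, by 1.5 kcal/mol, both in electronic energy in the gas phase. For the two minima the same single points lead to a 73.4 kcal/mol reaction energy in electronic energy between the minima at the two ends of the path at B3LYP/def2-SVP//B3LYP-D3(BJ)/def2-SVP in the gas phase. The remaining level has another name in both of its parts, and it returns a barrier of 94.4 kcal/mol in electronic energy above the minimum at the reactant end of the path at M06-2X/def2-TZVP//B3LYP-D3(BJ)/def2-SVP in the gas phase. Here, set against B3LYP-D3(BJ)/def2-SVP, M06-2X/def2-TZVP//B3LYP-D3(BJ)/def2-SVP raises the barrier, counted from the minimum at the reactant end of the path, by 2.2 kcal/mol, both in electronic energy in the gas phase. Between the open chain and the bicycle the computed value is a 65.7 kcal/mol reaction energy in electronic energy between the minima at the two ends of the path at M06-2X/def2-TZVP//B3LYP-D3(BJ)/def2-SVP in the gas phase.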